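The structures in `[CH3:7][OH:6].C1CC1[N:9]=[CH2:3]>>[CH2:7]=[O:6].C1CC1[NH:9][CH3:3]` place a hydroxyl group on C7 of methanol, with O6 bearing H6, and C7 also bears H7 and two further hydrogens. In the imine, C3 is a methylene end double-bonded to N9, and N9 bears a cyclopropyl group. The step drawn here, read from left to right, is an uncatalysed transfer of two hydrogens from an alcohol to an imine. H7 passes from C7 to C3: H7-C3 forms and H7-C7 breaks. H6 passes from O6 to N9: H6-N9 forms and O6-H6 breaks. C7-O6 rises to a double bond, and C3-N9 drops to a single bond. The products are formaldehyde and an amine in which N9 carries the former H6, the cyclopropyl group and the methyl group built on C3. As its zero a barrier has the separated molecules; every barrier here is an electronic energy at B3LYP-D3(BJ)/def2-SVP; no structure was relaxed in a solvent model: each such model acts on the gas-phase geometries as they are. This step has a barrier of 20.8 kcal/mol in the gas phase and one of 22.0 kcal/mol in a conductor-like polarizable continuum model of acetonitrile: a change of +1.2 kcal/mol. Among the steps counted for the class, 167 in all, the shift of the barrier has +1.3 kcal/mol as its median and +0.6 kcal/mol to +1.9 kcal/mol as the span of eight in ten; this step, itself counted, lies within that span. Should a further step of the class come up, its barrier in the gas phase plus 1.3 kcal/mol stands for the one in the conductor-like model of acetonitrile; the margin on that is 0.7 kcal/mol, the farthest that the span runs from its median; the margin takes up the spread of the shift: how near a continuum model comes to a real solvent is another matter; more than half of the median shift is margin here (0.7 kcal/mol of 1.3 kcal/mol): the direction carries to a further step, the size much less so. With this step's own numbers the rule reads 20.8 kcal/mol plus 1.3 kcal/mol, or 22.1 kcal/mol; the calculation in the conductor-like model of acetonitrile gives 22.0 kcal/mol; the two lie 0.1 kcal/mol apart, inside the margin; with nothing added the gap would be 1.2 kcal/mol. This step's gas-phase barrier is better taken from ωB97M-V/def2-TZVP, which on the same geometries gives 32.1 kcal/mol.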